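Look first at what sits on the reacting atoms of `CO[C:5](=[CH2:9])/[CH:7]=[CH:8]/C.NC(=O)[CH:6]=[CH2:1]>>CO[C:5]1=[CH:7][C@H:8](C)[C@H:6](C(N)=O)[CH2:1][CH2:9]1`. C5 carries a methoxy group, C8 a methyl group and C6 a carbamoyl group, while C9 and C1 are bare methylene ends.

As drawn, from left to right, this step is a Diels-Alder reaction.

What must change, going by the drawing? Two bonds form, C9-C1 and C8-C6, and they close a six-membered ring. C5-C7 rises to a double bond. C9-C5 drops to a single bond, C7-C8 drops to a single bond, and C1-C6 drops to a single bond.

How hard should that be? The forecaster reasoned, mistakenly, that the methoxy group would push electron density toward C8, when in fact that group pushes it toward C9. On that premise it judged that C8 would pair well with C6. The carbamoyl group should be a weaker activator than an ester or an aldehyde, and the methyl group on C8 should cost a little. The barrier should therefore lie above that of very activated pairs and below that of an unsubstituted diene and dienophile. The forecaster reasoned that two pi bonds would be exchanged for two sigma bonds. The step should therefore run strongly downhill.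

Before any number can mean anything, a convention is needed: unless something else is named, an energy here is an electronic energy at ωB97M-V/def2-TZVP on geometries from B3LYP-D3(BJ)/def2-SVP in the gas phase and a barrier is counted from the separated molecules. The calculation finds a 16.2 kcal/mol barrier at ωB97M-V/def2-TZVP//B3LYP-D3(BJ)/def2-SVP in the gas phase, in electronic energy, above the separated molecules. The blind forecast of 18.0 kcal/mol for the barrier in electronic energy above the separated molecules at ωB97M-V/def2-TZVP//B3LYP-D3(BJ)/def2-SVP in the gas phase came out 1.8 kcal/mol too high, which counts as a hit.

Is that the barrier, or one of several? Start with the vibrations. Their zero-point part brings an 18.2 kcal/mol barrier at ωB97M-V/def2-TZVP//B3LYP-D3(BJ)/def2-SVP in the gas phase, in electronic energy with zero-point energy, above the separated molecules. Enthalpy comes next, with a 17.2 kcal/mol barrier at ωB97M-V/def2-TZVP//B3LYP-D3(BJ)/def2-SVP in the gas phase, in enthalpy, above the separated molecules. What happens at the step to free energy? The saddle point then stands at a 32.1 kcal/mol barrier at ωB97M-V/def2-TZVP//B3LYP-D3(BJ)/def2-SVP in the gas phase, in free energy (harmonic, 1 atm), above the separated molecules. Can the handling of the low modes be trusted? A second treatment of them gives a 32.4 kcal/mol barrier at ωB97M-V/def2-TZVP//B3LYP-D3(BJ)/def2-SVP in the gas phase, in free energy (low modes after Grimme, 1 atm), above the separated molecules.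

One choice remains open. The standard state says at what pressure or concentration each species is taken to stand, and for dissolved molecules it is a fixed concentration. Referred to that concentration, the harmonic treatment gives a 30.2 kcal/mol barrier at ωB97M-V/def2-TZVP//B3LYP-D3(BJ)/def2-SVP in the gas phase, in free energy (harmonic, 1 M), above the separated molecules. The treatment of the low modes, on the same reference, gives a 30.5 kcal/mol barrier at ωB97M-V/def2-TZVP//B3LYP-D3(BJ)/def2-SVP in the gas phase, in free energy (low modes after Grimme, 1 M), above the separated molecules.

Where does the step lead? The geometry method gives a reaction energy of -36.6 kcal/mol at B3LYP-D3(BJ)/def2-SVP in the gas phase, in electronic energy, between the minima at the two ends of the path. The path ends with a reaction energy of -40.5 kcal/mol at ωB97M-V/def2-TZVP//B3LYP-D3(BJ)/def2-SVP in the gas phase, in electronic energy, between the minima at the two ends of the path. The separated species show a reaction energy of -45.1 kcal/mol at ωB97M-V/def2-TZVP//B3LYP-D3(BJ)/def2-SVP in the gas phase, in electronic energy, between the separate, relaxed molecules of the two sides. The blind forecast of -38.0 kcal/mol for the reaction energy in electronic energy between the separate, relaxed molecules of the two sides at ωB97M-V/def2-TZVP//B3LYP-D3(BJ)/def2-SVP in the gas phase came out 7.1 kcal/mol too high.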